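The ring of atoms in which the bonds change can be read off the labelled reaction `C/[CH:1]=[CH:6]/[CH:4]=[CH:3]/Cl.CC(=O)OC[CH:8]=[O:5]>>CC(=O)OC[C@H:8]1[C@@H:3](Cl)[CH:4]=[CH:6][C@@H:1](C)[O:5]1`. As drawn, from left to right, this step is a hetero-Diels-Alder reaction of a diene with a heterodienophile. At the saddle point the reacting atoms form a ring of six atoms: C1, C6, C4 and C3 of the diene `C/[CH:1]=[CH:6]/[CH:4]=[CH:3]/Cl`, closed by C8 and O5 of the heterodienophile `CC(=O)OC[CH:8]=[O:5]`. The two ends of the diene differ: C3 carries the chlorine atom and C1 the methyl group. C8 carries the acetoxymethyl group, and O5 is the oxygen of the aldehyde group.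

Two bonds form, C3-C8 and C1-O5. C4-C6 rises to a double bond, while C3-C4 and C6-C1 each drop to a single bond. C8-O5 drops to a single bond as well. The transition state is endo, with acetoxymethyl as the reference group.

The saddle point and the minima on both sides were optimised at B3LYP-D3(BJ)/def2-SVP, and every other level is a single point on those geometries. How high is the barrier at the geometry's own level, and what does each of the other levels give on these structures? For all that comes next, the level is B3LYP-D3(BJ)/def2-SVP in the gas phase, the energies are given in electronic energy and a barrier is counted from the separated molecules, unless something else is named. The geometry's own level gives a barrier of 13.9 kcal/mol at B3LYP-D3(BJ)/def2-SVP in the gas phase, in electronic energy, above the separated molecules.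

The level that shares its basis set comes next, with a barrier of 12.6 kcal/mol at PBE0-D3(BJ)/def2-SVP//B3LYP-D3(BJ)/def2-SVP in the gas phase, in electronic energy, above the separated molecules. Two levels with other basis sets remain. One of them gives a barrier of 21.0 kcal/mol at M06-2X/def2-TZVP//B3LYP-D3(BJ)/def2-SVP in the gas phase, in electronic energy, above the separated molecules. The other arrives at a barrier of 20.3 kcal/mol at ωB97X-D/6-311+G(d,p)//B3LYP-D3(BJ)/def2-SVP in the gas phase, in electronic energy, above the separated molecules.

What energy separates the two sides of the step at these four levels? The geometry's own level assigns the step a -28.7 kcal/mol reaction energy at B3LYP-D3(BJ)/def2-SVP in the gas phase, in electronic energy, between the separate, relaxed molecules of the two sides. Next in the same sequence comes a -36.1 kcal/mol reaction energy at PBE0-D3(BJ)/def2-SVP//B3LYP-D3(BJ)/def2-SVP in the gas phase, in electronic energy, between the separate, relaxed molecules of the two sides. The third level contributes a -29.3 kcal/mol reaction energy at M06-2X/def2-TZVP//B3LYP-D3(BJ)/def2-SVP in the gas phase, in electronic energy, between the separate, relaxed molecules of the two sides. The fourth contributes a -29.2 kcal/mol reaction energy at ωB97X-D/6-311+G(d,p)//B3LYP-D3(BJ)/def2-SVP in the gas phase, in electronic energy, between the separate, relaxed molecules of the two sides.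

How far does each barrier stand from that of the geometry's own level? The three single-point levels are taken in the same sequence. From B3LYP-D3(BJ)/def2-SVP to PBE0-D3(BJ)/def2-SVP//B3LYP-D3(BJ)/def2-SVP the barrier, counted from the separated molecules, falls by 1.3 kcal/mol; both barriers are in electronic energy in the gas phase. Next, from B3LYP-D3(BJ)/def2-SVP to M06-2X/def2-TZVP//B3LYP-D3(BJ)/def2-SVP the barrier, counted from the separated molecules, rises by 7.1 kcal/mol; both barriers are in electronic energy in the gas phase. Lastly, from B3LYP-D3(BJ)/def2-SVP to ωB97X-D/6-311+G(d,p)//B3LYP-D3(BJ)/def2-SVP the barrier, counted from the separated molecules, rises by 6.4 kcal/mol; both barriers are in electronic energy in the gas phase.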